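Both paths start from the same two molecules, `O=[C:4]=[C:3](Cl)Cl` and `N#C[C:7]#[CH:1]`. In the first, C4 carries the oxygen and is doubly bonded to C3, and C3 carries two chlorines. In the second, C1 carries the hydrogen, C7 carries the cyano group, and a triple bond joins the two. Each path makes two new carbon-carbon bonds between these molecules, and in each the C3-C4 bond drops to a single bond and the C1-C7 bond drops to a double bond. Each product as drawn contains a four-membered ring with a carbonyl group and a dichlorinated carbon as neighbours.

The fork lies in the pairing of the atoms. The path names say which alkyne carbon meets the carbonyl carbon C4: the unsubstituted carbon C1 or the substituted carbon C7. In the unsubstituted carbon to carbonyl carbon path, `O=[C:4]=[C:3](Cl)Cl.N#C[C:7]#[CH:1]>>N#C[C:7]1=[CH:1][C:4](=O)[C:3]1(Cl)Cl`, C4-C1 and C3-C7 form. The ring carbonyl then stands next to the carbon with the hydrogen, and the two chlorines stand next to the carbon with the cyano group. In the substituted carbon to carbonyl carbon path, `O=[C:4]=[C:3](Cl)Cl.N#C[C:7]#[CH:1]>>N#C[C:7]1=[CH:1][C:3](Cl)(Cl)[C:4]1=O`, C4-C7 and C3-C1 form, and these neighbours are exchanged.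

Three questions are open. Do the two new bonds of a path grow at one pace, or has one of them come further at the saddle point? How high is each barrier? Do the two ring products differ in energy?

Take the geometry of the C4-C1 route. Its optimised saddle point shows 3.06 Å for C3-C7 and 1.88 Å for C4-C1 at the transition state of the unsubstituted carbon to carbonyl carbon path. By bond order is meant the Wiberg bond order in the IAO basis, at B3LYP-D3(BJ)/def2-SVP. On that measure, C4-C1 has covered 42% of the way to its product bond order at the transition state of the unsubstituted carbon to carbonyl carbon path, and C3-C7 has covered 10% of the way to its product bond order.

The C4-C7 route has the same kind of saddle point, with the partners of C3 and C4 exchanged. Its structure shows 2.71 Å for C3-C1 and 1.79 Å for C4-C7 at the transition state of the substituted carbon to carbonyl carbon path. On the same measure, C4-C7 has covered 50% of the way to its product bond order, and C3-C1 has covered 18% of the way to its product bond order.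

Now the heights of the two saddle points. Energies are given in electronic energy at ωB97M-V/def2-TZVP//B3LYP-D3(BJ)/def2-SVP in the gas phase and a barrier is counted from the separated molecules, unless something else is named. Set side by side in the calculation, going from the unsubstituted carbon to carbonyl carbon path to the substituted carbon to carbonyl carbon path raises the barrier in electronic energy above the separated molecules at ωB97M-V/def2-TZVP//B3LYP-D3(BJ)/def2-SVP in the gas phase by 4.3 kcal/mol, from 24.4 kcal/mol to 28.7 kcal/mol. The unsubstituted carbon to carbonyl carbon path is favoured over the substituted carbon to carbonyl carbon path, of the paths computed.

What sets the two saddle points apart? Where does each stand along its path? The transition state is early in both paths. Which of the two new bonds has come further on each path? At the transition state of the unsubstituted carbon to carbonyl carbon path, C3-C7 is less advanced than C4-C1. At the transition state of the substituted carbon to carbonyl carbon path, C3-C1 is less advanced than C4-C7. The distances at the first saddle point read the same way: C4-C1 at the transition state of the unsubstituted carbon to carbonyl carbon path, 1.88 Å, is shorter than C3-C7, 3.06 Å. At the second, C4-C7 at the transition state of the substituted carbon to carbonyl carbon path, 1.79 Å, is shorter than C3-C1, 2.71 Å.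

The two ring products remain to be compared. The reaction energy in electronic energy between the separate, relaxed molecules of the two sides at ωB97M-V/def2-TZVP//B3LYP-D3(BJ)/def2-SVP in the gas phase on the unsubstituted carbon to carbonyl carbon path, -51.7 kcal/mol, and that on the substituted carbon to carbonyl carbon path, -51.8 kcal/mol, are about the same.

A further comparison comes from the method used for the geometries, where the barrier in electronic energy above the separated molecules at B3LYP-D3(BJ)/def2-SVP in the gas phase on the unsubstituted carbon to carbonyl carbon path, 15.5 kcal/mol, is lower than that on the substituted carbon to carbonyl carbon path, 22.7 kcal/mol.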